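`CC(=O)N(C)[C@H]1C[C@H:2]2[CH:3]=[N:9][C@@H:6]1[N:4]=[N:1]2`

I start with the atoms that react. C2 and C6 are the two bridgehead carbons, and the azo bridge N1-N4 spans them. C6 also carries N9, the imine nitrogen, and its other ring neighbour is the carbon that bears the amide group, with an acetyl and a methyl on the amide nitrogen. C2 has the imine carbon C3 on one side and a methylene on the other. Here is the step as drawn: `CC(=O)N(C)[C@H]1C[C@H:2]2[CH:3]=[N:9][C@@H:6]1[N:4]=[N:1]2>>CC(=O)N(C)[C@H]1C[CH:2]=[CH:3][N:9]=[CH:6]1.[N:1]#[N:4]`. As drawn, from left to right, this step is a retro-Diels-Alder loss of dinitrogen from the bicyclic adduct of an azine and an alkene.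

I count the changes. Two bonds break: C2-N1 and N4-C6. N1-N4 ends as the triple bond of dinitrogen. C2-C3 rises to a double bond. N9-C3 drops to a single bond. C6-N9 rises to a double bond. A ring of six atoms remains.

Now I ask how hard this should be. The forecaster reasoned that the reactant would lose two sigma bonds while the nitrogen-nitrogen bond would only partly tighten at the saddle point. The forecaster reasoned that N9 should make the forming diene less stabilising than an all-carbon one, so the barrier would stand somewhat higher. The forecaster reasoned that the products would be strongly favoured because dinitrogen would leave as a very stable fragment, and that the remaining ring would gain conjugation.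

Time for numbers. Energies are given in electronic energy at ωB97M-V/def2-TZVP//B3LYP-D3(BJ)/def2-SVP in the gas phase and a barrier is counted from the reactant at its lowest located minimum, unless something else is named. The calculation gives a barrier of 10.2 kcal/mol at ωB97M-V/def2-TZVP//B3LYP-D3(BJ)/def2-SVP in the gas phase, in electronic energy, above the reactant at its lowest located minimum. On the height of that climb, the blind forecast of 32.0 kcal/mol for the barrier in electronic energy above the reactant at its lowest located minimum at ωB97M-V/def2-TZVP//B3LYP-D3(BJ)/def2-SVP in the gas phase turned out 21.8 kcal/mol too high.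

I move through the kinds of energy. Zero-point energy comes next, and I write down a barrier of 8.3 kcal/mol at ωB97M-V/def2-TZVP//B3LYP-D3(BJ)/def2-SVP in the gas phase, in electronic energy with zero-point energy, above the reactant at its lowest located minimum. Enthalpy brings a barrier of 8.5 kcal/mol at ωB97M-V/def2-TZVP//B3LYP-D3(BJ)/def2-SVP in the gas phase, in enthalpy, above the reactant at its lowest located minimum. For free energy I take a barrier of 8.1 kcal/mol at ωB97M-V/def2-TZVP//B3LYP-D3(BJ)/def2-SVP in the gas phase, in free energy (harmonic, 1 atm), above the reactant at its lowest located minimum. For a dissolved species, a standard state is the reference concentration at which its free energy is quoted. The other standard state brings a barrier of 8.1 kcal/mol at ωB97M-V/def2-TZVP//B3LYP-D3(BJ)/def2-SVP in the gas phase, in free energy (harmonic, 1 M), above the reactant at its lowest located minimum. I switch to the low-mode treatment and note a barrier of 8.1 kcal/mol at ωB97M-V/def2-TZVP//B3LYP-D3(BJ)/def2-SVP in the gas phase, in free energy (low modes after Grimme, 1 atm), above the reactant at its lowest located minimum. That treatment at the other standard state leaves me with a barrier of 8.1 kcal/mol at ωB97M-V/def2-TZVP//B3LYP-D3(BJ)/def2-SVP in the gas phase, in free energy (low modes after Grimme, 1 M), above the reactant at its lowest located minimum.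

Now I keep the geometries fixed and change the method. Level after level on the same structures (the saddle point and the minima on both sides, from B3LYP-D3(BJ)/def2-SVP), the barrier in electronic energy above the reactant at its lowest located minimum in the gas phase reads 7.0 kcal/mol at B3LYP-D3(BJ)/def2-SVP, 6.8 kcal/mol at B3LYP-D3(BJ)/6-31G(d), 9.7 kcal/mol at PBE0-D3(BJ)/def2-TZVP, 10.6 kcal/mol at ωB97X-D/6-311+G(d,p) and 10.2 kcal/mol at ωB97M-V/def2-TZVP. I compare each one with the geometry's own level, one at a time. With B3LYP-D3(BJ)/def2-SVP as the reference, B3LYP-D3(BJ)/6-31G(d)//B3LYP-D3(BJ)/def2-SVP moves the barrier, counted from the reactant at its lowest located minimum, by no more than 0.2 kcal/mol, in electronic energy in the gas phase: the two values count as about the same. Then I note that with B3LYP-D3(BJ)/def2-SVP as the reference, PBE0-D3(BJ)/def2-TZVP//B3LYP-D3(BJ)/def2-SVP gives a barrier, counted from the reactant at its lowest located minimum, that is 2.7 kcal/mol higher, in electronic energy in the gas phase. Last, I note that with B3LYP-D3(BJ)/def2-SVP as the reference, ωB97X-D/6-311+G(d,p)//B3LYP-D3(BJ)/def2-SVP gives a barrier, counted from the reactant at its lowest located minimum, that is 3.6 kcal/mol higher, in electronic energy in the gas phase.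

Where does the step lead? The calculation has a -33.8 kcal/mol reaction energy at B3LYP-D3(BJ)/def2-SVP in the gas phase, in electronic energy, between the minima at the two ends of the path. I also get a -36.0 kcal/mol reaction energy at ωB97M-V/def2-TZVP//B3LYP-D3(BJ)/def2-SVP in the gas phase, in electronic energy, between the minima at the two ends of the path. I finally note a -34.4 kcal/mol reaction energy at ωB97M-V/def2-TZVP//B3LYP-D3(BJ)/def2-SVP in the gas phase, in electronic energy, between the separate, relaxed molecules of the two sides. The blind forecast of -31.0 kcal/mol for the reaction energy in electronic energy between the separate, relaxed molecules of the two sides at ωB97M-V/def2-TZVP//B3LYP-D3(BJ)/def2-SVP in the gas phase turned out 3.4 kcal/mol too high.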